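Student: When someone quotes "the barrier" for this cycloaddition, which number do they mean?

Tutor: Let us look at the molecules before any number. The diene `[CH2:9]=[CH:1][C:5](=[CH2:6])Br` carries a bromine on C5, next to its methylene end C6, and the other methylene end is C9. In the partner `C[N:7](C)/[CH:10]=[CH:3]/C=O` the dimethylamino nitrogen N7 sits on C10 and the formyl group sits on C3. C9-C10 forms and C6-C3 forms, so a six-membered carbon ring closes. C1-C5 rises to a double bond that keeps the bromine, while C1-C9, C5-C6 and C3-C10 drop from double to single bonds.

From the structures alone, a forecaster reasoned that the amino group feeds electron density into the enal and that this should make the pairing with the diene a poor one. The bromine was thought to be a weak perturbation. The forecaster therefore expected a climb somewhat above that of a plain diene and enal pair. For the reaction energy, the forecaster argued that turning two pi bonds into two sigma bonds should release a lot of energy, but that the lost conjugation between nitrogen and carbonyl would take some of it back.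

Now a convention is needed: barriers are counted from the separated molecules; unless something else is named they are given in electronic energy, in the gas phase, at ωB97M-V/def2-TZVP//B3LYP-D3(BJ)/def2-SVP. For the saddle point, which is exo and has the formyl group s-cis to the reacting C3-C10 double bond, the calculation finds a barrier of 22.8 kcal/mol in electronic energy above the separated molecules at ωB97M-V/def2-TZVP//B3LYP-D3(BJ)/def2-SVP in the gas phase. On the height of the climb, the blind forecast of 24.0 kcal/mol for the barrier in electronic energy above the separated molecules at ωB97M-V/def2-TZVP//B3LYP-D3(BJ)/def2-SVP in the gas phase lies 1.2 kcal/mol over the calculated value and counts as a hit. The blind forecast of -34.0 kcal/mol for the reaction energy in electronic energy between the separate, relaxed molecules of the two sides at ωB97M-V/def2-TZVP//B3LYP-D3(BJ)/def2-SVP in the gas phase lies 0.1 kcal/mol under the calculated value and counts as a hit.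

Next, the kind of energy. Going from electronic energy to electronic energy with zero-point energy at B3LYP-D3(BJ)/def2-SVP in the gas phase raises the barrier, counted from the separated molecules, by 1.8 kcal/mol. For the enthalpy, going from electronic energy to enthalpy at B3LYP-D3(BJ)/def2-SVP in the gas phase moves the barrier, counted from the separated molecules, by 0.8 kcal/mol, which counts as about the same. The free energy of activation is the free energy of the saddle point minus that of the starting molecules, with the thermal and entropic terms included at a chosen standard state. In harmonic form the result is a barrier of 39.0 kcal/mol in free energy (harmonic, 1 atm) above the separated molecules at ωB97M-V/def2-TZVP//B3LYP-D3(BJ)/def2-SVP in the gas phase. Treating the low modes differently leaves a barrier of 39.3 kcal/mol in free energy (low modes after Grimme, 1 atm) above the separated molecules at ωB97M-V/def2-TZVP//B3LYP-D3(BJ)/def2-SVP in the gas phase. With the other standard state the same treatment yields a barrier of 37.4 kcal/mol in free energy (low modes after Grimme, 1 M) above the separated molecules at ωB97M-V/def2-TZVP//B3LYP-D3(BJ)/def2-SVP in the gas phase.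

Finally, the level of theory: with the saddle point and the minima on both sides kept as optimised at B3LYP-D3(BJ)/def2-SVP, the barrier in electronic energy above the separated molecules in the gas phase comes to 16.8 kcal/mol at B3LYP-D3(BJ)/def2-SVP, 21.8 kcal/mol at M06-2X/def2-TZVP, 20.2 kcal/mol at ωB97X-D/def2-SVP, 23.9 kcal/mol at ωB97X-D/def2-TZVP and 22.8 kcal/mol at ωB97M-V/def2-TZVP.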